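Here is today's step, as drawn: `C[Si](C)(C)[C:5]#[N+:4][O-:2].O=C[C:8](Cl)=[CH2:7]>>C[Si](C)(C)[C:5]1=[N:4][O:2][CH2:7][C@:8]1(Cl)C=O`. The step drawn here, read from left to right, is a 1,3-dipolar cycloaddition of a nitrile oxide to an alkene. You have two bonds to make, C5-C8 and O2-C7. Which bonds are gone? No atom leaves its partner, so no connection disappears from the drawing. C5-N4 is a triple bond on the left and a double bond on the right, and C8-C7 drops to a single bond. What are the two molecules on the left? The first is the nitrile oxide: C5 is triply bonded to N4, N4 carries the positive formal charge, and O2, bonded to N4, carries the negative one. What sits on C5? A trimethylsilyl group. The second is the alkene: C8 is doubly bonded to C7, a methylene end, and C8 also carries a chlorine atom and a formyl group. And the right-hand side? It is one uncharged molecule, a five-membered ring that runs from C5 through N4, O2, C7 and C8 and back to C5. You can now read four different neighbours on C8: chlorine, the formyl carbon, C5 and C7, and the drawing fixes the configuration at that centre.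

The energies are electronic, in the gas phase; the two levels differ in how the energy is computed, not in the structures: the geometries are those of B3LYP-D3(BJ)/def2-SVP; reaction energies are differences between the separate, relaxed molecules of the two sides. At M06-2X/def2-TZVP this step's reaction energy is -26.9 kcal/mol; at ωB97M-V/def2-TZVP it is -30.7 kcal/mol: a shift of -3.8 kcal/mol. For this class (1,539 counted steps), the median shift is -4.3 kcal/mol, with eight of ten between -5.1 kcal/mol and -3.3 kcal/mol; this step, one of those counted, lies inside that span. With a further step of this class in hand, take 4.3 kcal/mol off its reaction energy at M06-2X/def2-TZVP to estimate the one at ωB97M-V/def2-TZVP; 1.0 kcal/mol is the margin, that span's farthest reach from its median; that margin is on the change of level alone. For this step the rule yields -26.9 kcal/mol less 4.3 kcal/mol, that is -31.2 kcal/mol, where ωB97M-V/def2-TZVP gives -30.7 kcal/mol, 0.5 kcal/mol away, inside the margin.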